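What could the forecaster see? Only the drawn structures, the list of bonds that change, and the method to be used. It saw no energy, no distance, no bond order. I take the same view before I look at anything else.

The reactant is `O=[C:8]1C[C:7]2(C[O:4]2)[CH2:3]1`. C7 is a spiro carbon. It belongs to a four-membered ring that holds the carbonyl carbon C8, and to a three-membered ring that holds O4. C3 is the methylene between C7 and C8. The product is `O=[C:8]1C[C:7](=[CH2:3])C[O:4]1`, a five-membered ring with O4 next to C8 and a methylene group outside the ring on C7.

I list the changes. C8-O4 forms. C8-C3 breaks. C7-O4 breaks. C3-C7 rises to a double bond. The four reacting atoms C8, C3, C7 and O4 make a ring of four at the saddle point.

Now the forecaster's reasoning. The forecaster held that a four-centre exchange of sigma bonds is electronically unfavourable, so it expected a real cost. It reasoned that opening two small rings into a five-membered lactone should help a great deal. It thought the carbonyl at C8 would take up the lone pair of O4, and that the incipient pi bond to C7 would compensate C3 for leaving C8. The barrier guess should therefore sit below a purely forbidden process and above an ordinary pericyclic one, in the forecaster's view. For the geometry, the forecaster expected the epoxide bond at C7 to be stretched. It judged the bond between C8 and C3 to be the more reluctant one, with little nucleophilic push, and guessed it would be the longer of the two. The forecaster pictured both breaking bonds as partly gone and the new bond as only partly made, so it expected a central transition state.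

I turn to the geometry. The reactant has a C8-C3 distance of 1.54 Å in the reactant as the data set optimised it and a C7-O4 distance of 1.42 Å. The saddle point shows C8-O4 at 2.33 Å and C8-C3 at 2.04 Å and C7-O4 at 2.01 Å at the transition state. The new bond is found in the product with a C8-O4 distance of 1.38 Å in the product as the data set optimised it.

Next I ask how far each bond has changed. A word on the measures: charges are IAO charges and bond orders are Wiberg bond orders in the IAO basis, at B3LYP-D3(BJ)/def2-SVP on the data set's geometries. On the new bond: C8-O4 has made 16% of its change in bond order at the transition state. On the two breaking bonds: C8-C3 has made 55% of its change in bond order, and C7-O4 has made 64% of its change in bond order. The calculation also gives a C3-C7 bond order of 1.35. As an overall figure, on average the three forming and breaking bonds stand at 45% of their change in bond order. Oxygen is worth a look as well: the calculation gives O4 with a charge of -0.40 e in the reactant as the data set optimised it, and then O4 with a charge of -0.58 e at the transition state.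

Now I need energies. The convention: the level is B97-D3/def2-mSVP in the gas phase and the energies are given in electronic energy, unless something else is named; a barrier is counted from the reactant as the data set optimised it. The energies at B97-D3/def2-mSVP are those of the data set of Grambow, Pattanaik and Green; the set checked that the motion of the imaginary mode fits the bonds that change and reports no path followed down from the saddle point; bond orders, charges and any energy named at B3LYP-D3(BJ)/def2-SVP are ours, on the data set's geometries. The calculation gives a barrier of 53.8 kcal/mol in electronic energy at B97-D3/def2-mSVP in the gas phase (above the reactant as the data set optimised it). Between the two sides it gives a reaction energy of -41.5 kcal/mol in electronic energy at B97-D3/def2-mSVP in the gas phase (between the two sides as the data set optimised them). For the way back it gives a reverse barrier of 95.3 kcal/mol in electronic energy at B97-D3/def2-mSVP in the gas phase (above the product as the data set optimised it).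

Then the verdicts, one by one. On the carbon-carbon bond: the blind forecast of 2.10 Å for C8-C3 at the transition state came out 0.06 Å too long, which counts as a hit. On the epoxide bond: the forecast of 1.95 Å for C7-O4 came out 0.06 Å too short, which counts as a hit. On where the saddle point stands: the blind forecast that the transition state would be central holds: the transition state is central. On the height: the blind forecast of 42.0 kcal/mol for the barrier in electronic energy at B97-D3/def2-mSVP in the gas phase (above the reactant as the data set optimised it) came out 11.8 kcal/mol too low.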